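`[N-:6]=[N+:5]=[O:2].C1CC1[CH:9]=[CH2:1]>>C1CC1[C@@H:9]1[N:6]=[N:5][O:2][CH2:1]1`

`[N-:6]=[N+:5]=[O:2].COC(=O)O[CH:9]=[CH2:1]>>COC(=O)O[C@H:9]1[N:6]=[N:5][O:2][CH2:1]1`

Read from left to right, both reactions drawn here are of one class: each is a 1,3-dipolar cycloaddition of nitrous oxide to an alkene.

What stays the same in both reactions is the three-atom chain of nitrous oxide, with N5 in the middle and N6 and O2 at its ends, and the carbon-carbon double bond C1-C9 of the alkene, whose C1 end is an unsubstituted methylene. In both the cyclopropyl member and the methoxycarbonyloxy member, O2-C1 forms and N6-C9 forms, so the two ends of the chain are joined to the two alkene carbons. O2-N5 drops to a single bond, and C1-C9 drops to a single bond. No bond is drawn as breaking. The one group that is changed is the substituent on C9, an atom that takes a new bond. In the cyclopropyl member, C9 carries a three-membered carbon ring, attached through one of its ring carbons. In the methoxycarbonyloxy member, C9 carries an oxygen atom, and that oxygen is bonded in turn to a carbonyl carbon that bears a methoxy group. Each product is a five-membered ring, running O2, N5, N6, C9, C1, with a nitrogen-nitrogen double bond between N5 and N6. The changed group is carried on C9 of that ring, a carbon drawn as a stereocentre.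

The level B3LYP-D3(BJ)/def2-SVP and the gas phase apply to every barrier here; both kinds of energy rest on the geometries computed at B3LYP-D3(BJ)/def2-SVP, and the harmonic frequencies are computed there too; the zero of both barriers is the separated molecules; gaps of 1.0 kcal/mol or less are left uncalled; a free energy here means 298.15 K and an ideal gas at 1 atm for every molecule; at the saddle point the two molecules move as one: of two molecules' translation and rotation only one molecule's is left, and the free energy counts that loss where the electronic energy does not.

The barriers in electronic energy are 24.8 kcal/mol for the cyclopropyl member and 28.1 kcal/mol for the methoxycarbonyloxy member; the gap is 3.3 kcal/mol, and the lower barrier is the cyclopropyl member's.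

In free energy the barrier is 36.5 kcal/mol for the cyclopropyl member and 40.3 kcal/mol for the methoxycarbonyloxy member; between the two lies a gap of 3.8 kcal/mol, the cyclopropyl member being the lower.

From electronic energy to free energy the cyclopropyl member's barrier moves by +11.7 kcal/mol and the methoxycarbonyloxy member's by +12.2 kcal/mol; taken as the methoxycarbonyloxy member's barrier less the cyclopropyl member's, the gap is +3.3 kcal/mol in electronic energy and +3.8 kcal/mol in free energy, a move of 0.5 kcal/mol.

Over 214 counted pairs, made of 201 reactions of this class, barriers move by 12.1 kcal/mol in the median, gaps by 0.3 kcal/mol, each taken without its sign; in eight of ten pairs the gap moves by 0.7 kcal/mol at most; where the gap is called in electronic energy, in 120 pairs, the order holds in free energy in 103, turns in none and is too close to call in 17; the count takes in this pair too.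

When a further pair of the class is taken up, the estimate of the gap in free energy is the gap in electronic energy, to within 0.7 kcal/mol in eight cases of ten; a barrier by itself moves by 12.1 kcal/mol in the median, at least twice as far as a gap (0.3 kcal/mol); how true the harmonic treatment is lies outside these numbers.

With 0.5 kcal/mol, the move of this pair's gap lies within the allowance of 0.7 kcal/mol; the order of the two holds, with the cyclopropyl member the lower in electronic energy as in free energy.

How often such an estimate holds was counted on some computed cases of the class; for further cases it may hold less often.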